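`C[Si](C)(C)O[C:2]1=[CH:5][O:7][C:8]1(C)C>>C[Si](C)(C)O[C:2](=[C:8](C)C)[CH:5]=[O:7]`

`CCC(=O)[C:2]1=[CH:5][O:7][C:8]1(C)C>>CCC(=O)[C:2]([CH:5]=[O:7])=[C:8](C)C`

Each of the two reactions drawn here, read from left to right, is a four-electron ring opening of a 2H-oxete.

The single change between the two structures is the group on C2: the trimethylsiloxy member carries a trimethylsiloxy group, bound through its oxygen, and the propanoyl member carries a propanoyl group, bound through its carbonyl carbon. Each reactant is otherwise the same molecule, a four-membered ring of C2, C5, O7 and C8. The ring's carbon-carbon double bond joins C2 and C5, C5 bears a hydrogen, and C8 bears two methyl groups. In both reactions O7-C8 breaks. C5-C2 drops to a single bond, while O7-C5 and C2-C8 each rise to a double bond. The varied group therefore sits directly on an atom of the reacting ring. C2 neither gains nor loses a bond partner, yet both of its ring bonds change order, and it stands next to C8, the carbon that loses O7. Each product is an open chain in which C5 is an aldehyde carbon with O7 as its carbonyl oxygen. The trimethylsiloxy member gives an unsaturated aldehyde bearing the siloxy group on C2, and the propanoyl member gives one bearing a ketone carbonyl there.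

Every barrier below is an electronic energy at B3LYP-D3(BJ)/def2-SVP; a gap is called only where it is larger than 1.0 kcal/mol; a barrier means, for both members, the height above the reactant at its lowest located minimum; each structure is the one optimised in the gas phase, with the solvent model added by a single-point calculation.

For the trimethylsiloxy member the barrier in the gas phase is 26.6 kcal/mol, for the propanoyl member it is 19.7 kcal/mol; the propanoyl member's is the lower by 6.9 kcal/mol.

In a conductor-like polarizable continuum model of acetonitrile one finds a barrier of 25.0 kcal/mol for the trimethylsiloxy member and of 17.9 kcal/mol for the propanoyl member: the propanoyl member has the lower barrier, by 7.1 kcal/mol.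

The barriers move by -1.6 kcal/mol for the trimethylsiloxy member and by -1.8 kcal/mol for the propanoyl member between the gas phase and the conductor-like model of acetonitrile; taken as the propanoyl member's barrier less the trimethylsiloxy member's, the gap is -6.9 kcal/mol in the gas phase and -7.1 kcal/mol in the conductor-like model of acetonitrile, a move of 0.2 kcal/mol.

For the 368 pairs counted in this class, which 264 reactions make up, a barrier's move has a median size of 1.8 kcal/mol, a gap's move one of 0.4 kcal/mol, and eight of ten gaps move by no more than 0.9 kcal/mol; counted over the 296 pairs whose gap is called in the gas phase: the same order in the conductor-like model of acetonitrile in 287, the other order in none, too close to call in 9; this pair is among those counted.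

As for a further pair of this class, the estimate of the gap in the conductor-like model of acetonitrile is the gap in the gas phase, to within 0.9 kcal/mol in eight cases of ten; against a gap's 0.4 kcal/mol, a barrier's own median move is 1.8 kcal/mol: twice as much or more; what is counted is what the change of medium does to a pair's gap, not the error of the continuum model.

Worked on this pair: a move of 0.2 kcal/mol, within the allowance of 0.9 kcal/mol; the propanoyl member has the lower barrier in the gas phase and in the conductor-like model of acetonitrile alike: the order holds.

How often such an estimate holds was counted on some computed cases of the class; for further cases it may hold less often.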